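`COC(OC)[N+:4](=[CH2:6])[CH-:3][CH:5]=[C:8](C)[CH3:9]`

The bonds to be made and broken are H9-C6 and H9-C9, in the reaction as drawn: `COC(OC)[N+:4](=[CH2:6])[CH-:3][CH:5]=[C:8](C)[CH3:9]>>COC(OC)[N:4]([CH3:6])/[CH:3]=[CH:5]\[C:8](C)=[CH2:9]`. The step drawn here, read from left to right, is a [1,6] shift of hydrogen from a methyl group, cis to the dipole on the far carbon of the vinyl group, to the methylene end of a vinyl azomethine ylide, giving an N-methyl-1-aminodiene.

H9-C9 is lost and H9-C6 is the new bond. The reactant is an overall neutral ylide with a formal positive charge on N4 and a formal negative charge on C3. N4 bears three substituents: the methylene carbon C6, joined to it by a double bond; C3; and a dimethoxymethyl group, whose carbon holds one hydrogen and two methoxy groups. C3 holds one hydrogen and is bonded to C5, which holds one hydrogen and is joined by a double bond to C8. C8 bears two methyl groups, and C9, with H9 among its three hydrogens, is one of them. On the product side the formal charges are gone and N4 is an amine nitrogen with three single bonds. C6 now holds three hydrogens, the former H9 among them, as the N-methyl group. N4-C6 drops to a single bond, C8-C5 drops to a single bond, C5-C3 rises to a double bond, and C9-C8 rises to a double bond. C9 holds two hydrogens as a terminal methylene group, and C8 holds the other methyl group. As drawn, N4 and C8 stand cis across C5-C3 in the product.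

Electronic energies in the gas phase are used throughout; one set of geometries, optimised at B3LYP-D3(BJ)/def2-SVP, serves both levels; a reaction energy is the difference between the reactant and the product, each at its lowest located minimum. The reaction energy of this step is -23.2 kcal/mol at B3LYP-D3(BJ)/def2-SVP, -28.7 kcal/mol at ωB97M-V/def2-TZVP, a shift of -5.5 kcal/mol. Within the class, over 127 counted steps, shifts run from -5.7 kcal/mol to -3.3 kcal/mol in eight cases of ten, with a median of -4.5 kcal/mol; this step is among those counted and lies inside that span. Given a further step of the class, the estimate of the reaction energy at ωB97M-V/def2-TZVP is the value at B3LYP-D3(BJ)/def2-SVP less 4.5 kcal/mol, usually to within 1.2 kcal/mol, that span's farthest reach from its median; it is the shift's spread that the margin measures: how near either level comes to the true value is another matter. For this step the rule yields -23.2 kcal/mol less 4.5 kcal/mol, that is -27.7 kcal/mol, against -28.7 kcal/mol at ωB97M-V/def2-TZVP; the two values lie 1.0 kcal/mol apart, inside the margin; if the 4.5 kcal/mol is left out, the gap comes to 5.5 kcal/mol.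

How often such an estimate holds was counted on some computed cases of the class; for further cases it may hold less often.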